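Bonds to track in `COC(=O)[C:6]1=[CH:7]C[CH:5]=[CH:1]1.c1coc(C[CH:9]=[O:4])n1>>COC(=O)[C:6]1=[CH:1][C@H:5]2C[C@@H:7]1[O:4][C@H:9]2Cc1ncco1`: C5-C9 and C7-O4 are the two new ones. C5 and C7 are the two ends of the diene in the five-membered ring that carries the ester group, and C9 and O4 are the carbon and oxygen of the aldehyde group. Nothing breaks outright. The remaining changes stay inside the drawn skeleton: C9-O4 drops to a single bond, C5-C1 drops to a single bond, C6-C7 drops to a single bond, and C1-C6 rises to a double bond. The ester group stays on C6, and the oxazole ring hangs from C9 through its methylene link, untouched as drawn.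

As drawn, from left to right, this step is a hetero-Diels-Alder reaction of a diene with a heterodienophile.

The reacting atoms C5, C1, C6, C7, O4 and C9 form a ring of six atoms at the transition state, and the shape is endo.

How high is that saddle point? One saddle point can carry several barrier numbers, all correct, so which one do I mean when I write "the barrier"? How far apart do the numbers sit from one level of theory to the next? And where does the step land?

Convention for these notes: unless the sentence names something else, read every energy as electronic energy at ωB97M-V/def2-TZVP on geometries from B3LYP-D3(BJ)/def2-SVP in the gas phase and every barrier as measured from the separated molecules. The saddle point comes with a 17.0 kcal/mol barrier above the separated molecules, in electronic energy at ωB97M-V/def2-TZVP//B3LYP-D3(BJ)/def2-SVP in the gas phase.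

Now the level of theory. On the geometries optimised at B3LYP-D3(BJ)/def2-SVP, the saddle point's and those of the minima on both sides, the barrier in electronic energy above the separated molecules in the gas phase comes to 12.3 kcal/mol at B3LYP-D3(BJ)/def2-SVP, 13.6 kcal/mol at M06-2X/6-31G(d), 13.7 kcal/mol at PBE0-D3(BJ)/def2-TZVP, 17.9 kcal/mol at ωB97X-D/6-311+G(d,p) and 17.0 kcal/mol at ωB97M-V/def2-TZVP.

Next, each level against the geometry's own level, one at a time. From B3LYP-D3(BJ)/def2-SVP to M06-2X/6-31G(d)//B3LYP-D3(BJ)/def2-SVP the barrier, counted from the separated molecules, rises by 1.3 kcal/mol; both barriers are in electronic energy in the gas phase. Then the second comparison: from B3LYP-D3(BJ)/def2-SVP to PBE0-D3(BJ)/def2-TZVP//B3LYP-D3(BJ)/def2-SVP the barrier, counted from the separated molecules, rises by 1.4 kcal/mol; both barriers are in electronic energy in the gas phase. And the third: from B3LYP-D3(BJ)/def2-SVP to ωB97X-D/6-311+G(d,p)//B3LYP-D3(BJ)/def2-SVP the barrier, counted from the separated molecules, rises by 5.6 kcal/mol; both barriers are in electronic energy in the gas phase.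

Last, where the step leads. The path shows a -4.5 kcal/mol reaction energy between the minima at the two ends of the path, in electronic energy at B3LYP-D3(BJ)/def2-SVP in the gas phase. The step ends with a -8.1 kcal/mol reaction energy between the minima at the two ends of the path, in electronic energy at ωB97M-V/def2-TZVP//B3LYP-D3(BJ)/def2-SVP in the gas phase.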